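This case starts from two molecules: `C/[CH:5]=[N+:1](/C)[O-:8].C[C:7](C1OCCO1)=[CH2:6]>>C[C@@H:5]1[N:1](C)[O:8][CH2:6][C@@:7]1(C)C1OCCO1`. C5 carries one methyl group and one hydrogen and is double-bonded to N1, which carries a second methyl group and the formally negative O8. On the other partner, C7 carries a methyl group and a five-membered acetal ring with two oxygen atoms, and its double-bond neighbour C6 is a methylene end. As drawn, from left to right, this step is a 1,3-dipolar cycloaddition of a nitrone to an alkene. Two bonds form, C5-C7 and O8-C6, and the drawn product is a five-membered ring containing N1 and O8, in which C7 has four carbon neighbours.

The forecaster reasoned that linking C5 to the substituted C7 should place two substituted centres side by side and make the approach harder. The forecaster judged that the acetal group should offer no conjugation and should do little to lower the barrier. The forecaster argued that two new single bonds in place of pi bonding should make the step strongly favourable. It reasoned that the new quaternary carbon and the weak nitrogen-oxygen and carbon-oxygen bonds of the ring should temper that gain.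

How high, then, is the climb? Unless the sentence names something else, read every energy as electronic energy at ωB97M-V/def2-TZVP on geometries from B3LYP-D3(BJ)/def2-SVP in the gas phase and every barrier as measured from the separated molecules. The calculation finds a 17.5 kcal/mol barrier at ωB97M-V/def2-TZVP//B3LYP-D3(BJ)/def2-SVP in the gas phase, in electronic energy, above the separated molecules. The blind forecast of 21.0 kcal/mol for the barrier in electronic energy above the separated molecules at ωB97M-V/def2-TZVP//B3LYP-D3(BJ)/def2-SVP in the gas phase proved 3.5 kcal/mol too high.

A barrier needs a starting point. The two partners also meet in a complex at the reactant end of the path, a minimum of its own. The same saddle point also carries a 23.8 kcal/mol barrier at ωB97M-V/def2-TZVP//B3LYP-D3(BJ)/def2-SVP in the gas phase, in electronic energy, above the complex of the two partners. How far apart do the two zeros lie? Counted from the complex of the two partners the barrier in electronic energy at B3LYP-D3(BJ)/def2-SVP in the gas phase is 8.6 kcal/mol higher than counted from the separated molecules. One caution: in a basis of this size each partner borrows the other's basis functions once the two are close, which lowers the complex and the transition state by a few kcal/mol against the separated molecules (basis-set superposition).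

The next question concerns the method, with the geometries left as they are. The barrier in electronic energy above the separated molecules in the gas phase, always with the saddle point and the minima on both sides as optimised at B3LYP-D3(BJ)/def2-SVP, comes to 11.3 kcal/mol at B3LYP-D3(BJ)/def2-SVP, 17.5 kcal/mol at ωB97X-D/6-311+G(d,p), 13.6 kcal/mol at ωB97X-D/def2-SVP and 17.5 kcal/mol at ωB97M-V/def2-TZVP. Each shift is stated against the level that supplied the geometries. In electronic energy in the gas phase, the change from B3LYP-D3(BJ)/def2-SVP to ωB97X-D/6-311+G(d,p)//B3LYP-D3(BJ)/def2-SVP raises the barrier, counted from the separated molecules, by 6.2 kcal/mol. Likewise, in electronic energy in the gas phase, the change from B3LYP-D3(BJ)/def2-SVP to ωB97X-D/def2-SVP//B3LYP-D3(BJ)/def2-SVP raises the barrier, counted from the separated molecules, by 2.3 kcal/mol.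

What remains is where the step leads, the ring `C[C@@H]1N(C)OC[C@@]1(C)C1OCCO1`. The step has a reaction energy of -30.3 kcal/mol at ωB97M-V/def2-TZVP//B3LYP-D3(BJ)/def2-SVP in the gas phase, in electronic energy, between the separate, relaxed molecules of the two sides. The blind forecast of -26.0 kcal/mol for the reaction energy in electronic energy between the separate, relaxed molecules of the two sides at ωB97M-V/def2-TZVP//B3LYP-D3(BJ)/def2-SVP in the gas phase proved 4.3 kcal/mol too high. The path shows a reaction energy of -22.8 kcal/mol at ωB97M-V/def2-TZVP//B3LYP-D3(BJ)/def2-SVP in the gas phase, in electronic energy, between the minima at the two ends of the path. The same path shows a reaction energy of -17.3 kcal/mol at B3LYP-D3(BJ)/def2-SVP in the gas phase, in electronic energy, between the minima at the two ends of the path.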